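How far does the barrier of this step move between two kinds of calculation, and what is there to allow for on a next step of its class?

Begin with the groups on the reacting atoms, as drawn in `O=[C:3]=[N:9][NH:6][CH:1]=O>>O=[C:3]1[N:9]([CH:1]=O)[NH:6]1`. One end of the reactant is an isocyanate group: C3 bears a doubly bonded oxygen and is double-bonded to N9. N9 carries no hydrogen, and its other neighbour is N6. N6 bears a hydrogen and a formyl group, whose carbon is C1, and C1 carries its own hydrogen and a doubly bonded oxygen. No atom in either structure carries a formal charge as drawn, and the two structures are isomers, built from the same atoms.

Its class: steps of two public data sets, computed anew, in which bonds between the same elements form, break and change their order in the same pattern.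

Take the changes one bond at a time. The N6-C1 bond breaks, and this takes the formyl group off N6. The C1-N9 bond forms, and this places the formyl group on the neighbouring nitrogen. The N6-C3 bond forms as well, and N9-C3 drops to a single bond. The nitrogen-nitrogen bond stays in place, and the formyl group keeps its hydrogen and its oxygen. At the saddle point the reacting atoms form a ring of four atoms.

The product, `O=[CH:1][N:9]1[NH:6][C:3]1=O`, holds a new ring of three atoms, made up of C3, N6 and N9. In it C3 is a carbonyl carbon bonded to both nitrogens, N9 bears the formyl group, and N6 bears the hydrogen.

On geometries from B3LYP-D3(BJ)/def2-SVP throughout: electronic energies in the gas phase, with barriers from the minimum at the reactant end of the path.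

From B3LYP/def2-SVP to B3LYP-D3(BJ)/def2-SVP this step's barrier goes from 66.6 kcal/mol to 66.5 kcal/mol: by -0.1 kcal/mol.

For that change the class's median is -0.6 kcal/mol over 101 steps computed alike; eight of ten lie between -1.7 kcal/mol and +0.2 kcal/mol; this step lies inside that span.

What to allow for on a next step of this class computed alike: 1.1 kcal/mol around the barrier at B3LYP/def2-SVP with the class's median added, as in eight of ten or more of these steps.

For this step too the sum came within the allowance: 66.0 kcal/mol, 0.5 kcal/mol from its barrier at B3LYP-D3(BJ)/def2-SVP; taken as it is, the barrier at B3LYP/def2-SVP misses that at B3LYP-D3(BJ)/def2-SVP by 0.1 kcal/mol; this step is one of the 101 steps counted. On the same geometries the more reliable ωB97M-V/def2-TZVP gives this step a barrier of 58.8 kcal/mol.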